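`COc1cccc([N:2]=[N+:4]=[N-:5])c1.C[C:1]#[C:7]Br>>COc1cccc(-[n:2]2[n:4][n:5][c:1](C)[c:7]2Br)c1`

`CC(C)(C)[N:2]=[N+:4]=[N-:5].C[C:1]#[C:7]Br>>CC(C)(C)[n:2]1[n:4][n:5][c:1](C)[c:7]1Br`

The two reactions shown share their class: either one, taken from left to right as drawn, is a 1,3-dipolar cycloaddition of an azide to an alkyne.

Same in the 3-methoxyphenyl member and the tert-butyl member: the left-hand side holds two separate molecules, an azide and an alkyne. The alkyne has the triple bond C7-C1, with a methyl group on C1 and a bromine on C7. The azide is the chain N2, N4, N5, drawn with a positive charge on N4 and a negative charge on N5. The right-hand side is one molecule, with a ring of five atoms: N2, N4, N5, C1, C7.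

New on the right, for both members, are two bonds: N2-C7 forms and N5-C1 forms. Gone as drawn are the formal charges on N4 and N5. Nothing breaks as drawn, since every pair of atoms joined on the left-hand side is still joined on the right-hand side. C7-C1 is a triple bond on the left-hand side and a ring bond on the right-hand side. N2-N4 and N4-N5 are azide double bonds on the left-hand side and ring bonds on the right-hand side.

The one changed group is the one on N2. In the 3-methoxyphenyl member it is a benzene ring joined through one ring carbon, with the methoxy group two ring bonds away from that carbon. In the tert-butyl member it is a carbon bearing three methyl groups. On the left-hand side the group sits directly on N2, the end of the azide chain. On the right-hand side it sits directly on N2 as a ring nitrogen, next to C7 and its bromine.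

Two reaction energies within 1.0 kcal/mol of each other are too close to call; otherwise the more negative one is named as the lower; what is compared throughout is the electronic reaction energy in the gas phase; the same structures, those optimised at B3LYP-D3(BJ)/def2-SVP, are used at both levels; one definition serves both members: right-hand side less left-hand side, taken between the separate, relaxed molecules of the two sides.

Taken at B3LYP-D3(BJ)/def2-SVP, the reaction energy is -71.0 kcal/mol in the 3-methoxyphenyl member's case and -73.3 kcal/mol in the tert-butyl member's: the tert-butyl member is lower in reaction energy by 2.3 kcal/mol.

The reaction energies at ωB97M-V/def2-TZVP are -72.4 kcal/mol (the 3-methoxyphenyl member) and -73.9 kcal/mol (the tert-butyl member); the two differ by 1.5 kcal/mol, with the tert-butyl member the lower.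

The difference, the tert-butyl member's reaction energy less the 3-methoxyphenyl member's, is what a formal exchange would cost or give: the tert-butyl member's reaction forwards together with the 3-methoxyphenyl member's backwards.

On going from B3LYP-D3(BJ)/def2-SVP to ωB97M-V/def2-TZVP the reaction energy of the 3-methoxyphenyl member shifts by -1.4 kcal/mol, the one of the tert-butyl member by -0.6 kcal/mol; the difference was -2.3 kcal/mol and becomes -1.5 kcal/mol: a change of 0.8 kcal/mol.

The count for this class covers 420 pairs built from 327 reactions: the median shift of a reaction energy is 0.6 kcal/mol in size, the median change of a difference 0.4 kcal/mol; eight in ten differences change by 0.8 kcal/mol or less; for the 264 pairs that can be ranked at B3LYP-D3(BJ)/def2-SVP, the ranking at ωB97M-V/def2-TZVP is the same in 237, reversed in none and too close to call in 27; this pair was itself counted.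

If the pair is a new one of this class, the difference at B3LYP-D3(BJ)/def2-SVP serves as the estimate at ωB97M-V/def2-TZVP, to within 0.8 kcal/mol eight times out of ten; the ranking is kept in 237 of 264 ranked pairs; single reaction energies are shifted more, but less than twice as much: 0.6 kcal/mol against 0.4 kcal/mol in the median; the counts compare one setting with the other and give no verdict on either level.

For this pair the rule is off by 0.8 kcal/mol, a miss within the 0.8 kcal/mol that covers eight pairs in ten; at B3LYP-D3(BJ)/def2-SVP as at ωB97M-V/def2-TZVP, the lower reaction energy belongs to the tert-butyl member.

How often such an estimate holds was counted on some computed cases of the class; for further cases it may hold less often.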